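`C[CH:8]=[N+:3]=[N-:1].CC(C)[C:9]#[CH:2]`

We draw a ring of five atoms on the board: C8, N3 and N1 come from one molecule, C9 and C2 from the other. The step as drawn is `C[CH:8]=[N+:3]=[N-:1].CC(C)[C:9]#[CH:2]>>CC(C)[C:9]1=[CH:2][N:1]=[N:3][C@H:8]1C`. As drawn, from left to right, this step is a 1,3-dipolar cycloaddition of a diazo compound to an alkyne.

Let us read the partners slowly. In `C[CH:8]=[N+:3]=[N-:1]` the carbon C8 carries a methyl group and one hydrogen, and it is joined to N3, which is joined to the terminal N1; the formal positive charge stands on N3 and the formal negative charge on N1. In `[CH:2]#[C:9]C(C)C` the carbon C9 carries an isopropyl group, C2 carries one hydrogen, and a triple bond joins the two.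

Two bonds form, C8-C9 and N1-C2, and these two close the ring. C8-N3 drops to a single bond. Now we walk round the ring in `CC(C)[C:9]1=[CH:2][N:1]=[N:3][C@H:8]1C`: a double bond joins C9 and C2, C2 is bonded to N1, a double bond joins N1 and N3, N3 is bonded to C8, and C8 closes the ring at C9. C8 now has four neighbours, namely its hydrogen, its methyl carbon, N3 and C9, and the drawing gives it one configuration. The formal charges of the partners are gone from this ring.

Now we fix our terms for the path. Unless something else is named, an energy here is an electronic energy at B3LYP-D3(BJ)/def2-SVP in the gas phase and a barrier is counted from the complex of the two partners. Charges are IAO charges and bond orders are Wiberg bond orders in the IAO basis.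

The atoms to watch are C8 and C9, and also N1 and C2. In the calculation, once 1% of the stretch of the path in which the bonds change lies behind, the electronic energy at B3LYP-D3(BJ)/def2-SVP in the gas phase has come to 9.6 kcal/mol above the complex of the two partners; C8-C9 measures 2.63 Å (bond order 0.06), N1-C2 measures 2.60 Å (0.06).

How high is the saddle point? The calculation gives a barrier of 17.1 kcal/mol at B3LYP-D3(BJ)/def2-SVP in the gas phase, in electronic energy, above the complex of the two partners. A second level gives a barrier of 19.3 kcal/mol at ωB97M-V/def2-TZVP//B3LYP-D3(BJ)/def2-SVP in the gas phase, in electronic energy, above the complex of the two partners.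

Where does the transition state lie? 31% of the stretch of the path in which the bonds change lies before the transition state.

How far have the two forming bonds come there? Early or late is judged here by the bond orders: on average the two forming bonds have come 26% of their way at the transition state (early under 40%, late over 60%), which makes it early; the place on the way, in per cent of the stretch, is a second measure.

The path has a single stage.

We go on along the path and look again at C8, C9, N1 and C2. Once 51% of the stretch of the path in which the bonds change lies behind, the electronic energy at B3LYP-D3(BJ)/def2-SVP in the gas phase has come to 9.3 kcal/mol above the complex of the two partners; C8-C9 measures 2.01 Å (bond order 0.61), N1-C2 measures 2.12 Å (0.53). At 51% of that stretch the path is not yet at its end: the energy there lies 60.4 kcal/mol above the minimum at the product end of the path. For the step the calculation arrives at a -51.1 kcal/mol reaction energy at B3LYP-D3(BJ)/def2-SVP in the gas phase, in electronic energy, between the minima at the two ends of the path.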